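Start with the groups as drawn in `COC[C@@H:4]([CH3:8])[O:1][C:9](SC)=[S:2]>>COC[CH:4]=[CH2:8].CS[C:9](=[O:1])[SH:2]`: the secondary carbon C4 carries the oxygen O1, the methyl carbon C8, a methoxymethyl group and one hydrogen, and O1 is joined to the thiocarbonyl carbon C9. The step drawn here, read from left to right, is a Chugaev elimination.

The starting material `COC[C@@H:4]([CH3:8])[O:1][C:9](=[S:2])SC` is a methyl xanthate ester of a secondary alcohol, and C4 is a stereocentre, drawn with a defined configuration. C9 bears three groups: O1 by a single bond, the sulfur S2 by a double bond, and a methylthio group by a single bond through its own sulfur. The methoxy oxygen stands on the carbon next to C4, and none of its bonds is among those that change. The same goes for the methylthio group on C9.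

H8 is one of the three hydrogens on the methyl carbon C8, and it passes to the thiocarbonyl sulfur: the H8-C8 bond breaks and the H8-S2 bond forms. The C4-O1 bond breaks too, and this parts the molecule into two fragments. C8-C4 rises to a double bond. O1-C9 rises to a double bond, and C9-S2 drops to a single bond. At the saddle point the reacting atoms H8, C8, C4, O1, C9 and S2 form a ring of six atoms.

What comes out is the terminal alkene `[CH2:8]=[CH:4]COC`, in which C4 is no longer a stereocentre and the methoxymethyl group sits on the new double bond, and `CS[C:9](=[O:1])[SH:2]`, in which C9 is now a carbonyl carbon and S2 a thiol sulfur.

Barriers from the reactant at its lowest located minimum, in electronic energy, in the gas phase, on geometries optimised at B3LYP-D3(BJ)/def2-SVP. This step's barrier is 39.9 kcal/mol at B3LYP-D3(BJ)/def2-SVP and 45.8 kcal/mol at ωB97M-V/def2-TZVP: it moves by +5.9 kcal/mol. Of its class 94 steps are computed alike: for them that move has a median of +6.1 kcal/mol, and eight of ten lie between +5.3 kcal/mol and +7.6 kcal/mol: this step lies inside that span. For a next step of this class computed alike: add the class's median to the barrier at B3LYP-D3(BJ)/def2-SVP and allow for 1.5 kcal/mol: in eight of ten or more of these steps the sum lay that near the barrier at ωB97M-V/def2-TZVP. This step's own sum, 46.0 kcal/mol, misses its barrier at ωB97M-V/def2-TZVP by 0.2 kcal/mol: within the allowance; with nothing added the two barriers lie 5.9 kcal/mol apart; this step is itself among the 94 steps counted.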